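The 1,3-dioxolan-2-yl member is drawn as `O=[C:8]([N:7]=[N+:2]=[N-:9])[C:5]1(C2OCCO2)CCC1>>[N:9]#[N:2].O=[C:8]=[N:7][C:5]1(C2OCCO2)CCC1`, the formyl member as `O=C[C:5]1([C:8](=O)[N:7]=[N+:2]=[N-:9])CCC1>>[N:9]#[N:2].O=C[C:5]1([N:7]=[C:8]=O)CCC1`. One class holds both reactions shown: taken from left to right as drawn, either one is a Curtius rearrangement. Common to both members is a four-membered carbon ring whose atom C5 carries an acyl azide group: C5 is bonded to the carbonyl carbon C8, and C8 to the chain N7, N2, N9. This one molecule is the whole left-hand side of each reaction. The right-hand side holds two molecules: dinitrogen, made up of N2 and N9, and an isocyanate, in which N7 stands on C5 and C8 links N7 to the oxygen. The new bond is C5-N7. C5-C8 and N7-N2 are lost. C8-N7, single on the left-hand side, rises to a double bond, and N2-N9, drawn double on the left-hand side, is a triple bond on the right-hand side. One group is changed between the two reactions. The 1,3-dioxolan-2-yl member has on C5 a five-membered ring with two oxygen atoms, attached through the carbon between them; the formyl member has on C5 a formyl group, attached through its carbon. On each side of each reaction this group stands on C5, an atom whose bonds change, next to C8 on the left-hand side and next to N7 on the right-hand side. Reaction energies are ranked with their signs, the more negative being the lower, and not ranked at 1.0 kcal/mol or less apart; either member's reaction energy is a difference between the separate, relaxed molecules of the two sides: right-hand side less left-hand side; reactants and products keep the structures optimised at B3LYP-D3(BJ)/def2-SVP, where their harmonic frequencies are computed as well; the reaction energies compared come from the single level B3LYP-D3(BJ)/def2-SVP, for the gas phase; a molecule's zero-point-corrected energy takes in, beside the electronic energy, the energy that its harmonic vibrations keep at absolute zero. Taken in electronic energy, the reaction energy is -48.7 kcal/mol in the 1,3-dioxolan-2-yl member's case and -47.0 kcal/mol in the formyl member's; the difference comes to 1.7 kcal/mol, and the lower value belongs to the 1,3-dioxolan-2-yl member. The reaction energies in the zero-point-corrected energy are -51.2 kcal/mol (the 1,3-dioxolan-2-yl member) and -49.4 kcal/mol (the formyl member): a difference of 1.8 kcal/mol, and the 1,3-dioxolan-2-yl member lies lower. Subtracting the 1,3-dioxolan-2-yl member's reaction energy from the formyl member's gives the energy of a formal exchange: the formyl member's reaction forwards, the 1,3-dioxolan-2-yl member's backwards. From electronic energy to the zero-point-corrected energy, -2.5 kcal/mol is the shift of the 1,3-dioxolan-2-yl member's reaction energy and -2.4 kcal/mol that of the formyl member's; the difference was +1.7 kcal/mol and becomes +1.8 kcal/mol: a change of 0.1 kcal/mol. In this class, where 297 pairs of 203 reactions are counted, a reaction energy shifts by 2.6 kcal/mol in the median, a difference by 0.1 kcal/mol (sizes only); eight in ten differences change by 0.2 kcal/mol at most; 148 pairs can be ranked in electronic energy, and in the zero-point-corrected energy the ranking is unchanged in 138, reversed in none and lost, as too close, in 10; this pair is part of that count. If the pair is a new one of this class, take the difference as it stands in electronic energy and use that value in the zero-point-corrected energy: eight pairs out of ten stay within 0.2 kcal/mol; the ranking is kept in 138 of 148 ranked pairs; for a single reaction energy the median shift is 2.6 kcal/mol, two times the difference's 0.1 kcal/mol or more; agreement between the two settings is counted; the accuracy of the harmonic treatment is a separate matter. Carried over unchanged, this pair's difference would be off by 0.1 kcal/mol, within the 0.2 kcal/mol allowed; in electronic energy as in the zero-point-corrected energy, the lower reaction energy belongs to the 1,3-dioxolan-2-yl member.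

How often such an estimate holds was counted on some computed cases of the class; for further cases it may hold less often.

B3LYP-D3(BJ)/def2-SVP puts the electronic reaction energies too high: on the same geometries ωB97M-V/def2-TZVP gives -58.1 kcal/mol for the 1,3-dioxolan-2-yl member and -56.5 kcal/mol for the formyl member.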